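`c1(ccc(cc1)NC([C@@H:2]1c2ccc(cc2[CH2:5][N:6]1[C:3](=[O:1])[CH2:4]CN)S(CC1CC1)(=O)=O)=O)C(O)(C(F)(F)F)C(F)(F)F`

I start at the free amine at the tip of the chain. I walk through one methylene to C4, then on to C3, which carries O1 as its carbonyl oxygen. The next atom is N6, and C3-N6 is the moving part. The step is a rotation around the carbon-nitrogen bond of a tertiary amide. N6 sits in a five-membered ring with C2 and C5, and that ring is fused to a benzene ring bearing a sulfonyl group with a cyclopropylmethyl arm. C2 carries a carboxamide, whose nitrogen holds an aryl ring with a hydroxyl-bearing carbon and its trifluoromethyl groups. The origin of both energies and geometries is a neural network potential named OrbMol v2.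

The forecaster began with C3-N6 as an ordinary amide bond, where the barrier came mainly from lost donation from nitrogen into the carbonyl as the bond twisted. It reasoned that the fused ring held the angle at N6 tight, which favoured a pyramidal nitrogen at the saddle and weakened conjugation a little. The sulfonyl-bearing arene and the carboxamide on C2 also drained the donor a little, and these factors together pulled the intrinsic barrier down. Two effects then pushed the other way: with C2 on the side of O1, the anilide hydrogen could reach O1 in an internal hydrogen bond that twisting would weaken, and C2 met C4 less in that rotamer, which made the start probably the more stable form. At the saddle, it allowed the free amine a possible new contact with the carboxamide, and it saw strain released rather than added. It settled on a barrier above the intrinsic estimate, and it stretched C3-N6 at the saddle, where the nitrogen lone pair had lost touch with the carbonyl.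

Now the calculation. At the outset C2 stands on the side of O1, and at the finish C5 does. The torsion angle O1-C3-N6-C5 is about 170° at the outset, 61° at the top and about -10° at the finish. The torsion angle O1-C3-N6-C2 moves from about 10° at the outset to -62° at the top and to about -175° at the finish. At the top C2 and C5 straddle the carbonyl plane and lean toward O1. C3-N6 passes from 1.37 Å through 1.45 Å at the top to 1.37 Å. The guess for the axis at the transition state, 1.44 Å, ended up 0.01 Å too short. The total of the bond angles around N6 goes from 357° at the outset to about 335° at the top and to 358° at the finish. At the top C3-O1 measures 1.20 Å; it is 1.22 Å at the outset and 1.22 Å at the finish. At the outset C3-C4 is 1.51 Å, at the top 1.50 Å, at the finish 1.51 Å.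

I turn to the energies. Energies are gas-phase electronic energy, counted from the starting form. The path crosses a saddle point 14.6 kcal/mol above the start. The path started from a single initial conformer. On the barrier the forecaster gave 19.0 kcal/mol, which is 4.4 kcal/mol too high. The potential approximates ωB97M-V/def2-TZVPD. End minus start is -0.9 kcal/mol, too little to call one the lower. Only one of the two paths over the top was followed.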